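Look first at what is drawn. The acetyl member starts from `C/[N+:7]([CH2-:9])=[CH:3]\[C:5](C)=O`: a chain of the methylene end C9, the cationic nitrogen N7 with its methyl group, and C3, which carries the acetyl group through its carbonyl carbon C5. The vinyl member starts from `C=C/[CH:3]=[N+:7](\C)[CH2-:9]`, the same three-atom chain with a vinyl group on C3. Both meet bromoacetylene, `Br[C:4]#[CH:2]`, where C4 carries the bromine and C2 the hydrogen. As drawn, the acetyl member runs `C/[N+:7]([CH2-:9])=[CH:3]\[C:5](C)=O.Br[C:4]#[CH:2]>>C[N:7]1[CH2:9][C:4](Br)=[CH:2][C@@H:3]1[C:5](C)=O`, and the vinyl member runs `C=C/[CH:3]=[N+:7](\C)[CH2-:9].Br[C:4]#[CH:2]>>C=C[C@@H:3]1[N:7](C)[CH2:9][C:4](Br)=[CH:2]1`. C3-C2 forms at one end of the chain and C9-C4 forms at the other. The product is a five-membered ring with one nitrogen and one carbon-carbon double bond. The one change sits directly on C3, an atom that gains a bond, and in the product that group stands next to the nitrogen and next to the new double bond.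

How high does the barrier stand in each case? The forecaster judged bromoacetylene to be only weakly activated. It reasoned that the reaction would hang on the willingness of the ylide to give up electron density. The forecaster thought the acetyl carbonyl would draw electron density out of the ylide and lower its filled orbital. It thought a vinyl group would extend the delocalized system and pull no charge away. A vinyl ylide should then keep its filled orbital higher and stay more reactive. The forecaster expected the vinyl member to have the lower barrier, and it guessed a figure for the gap between the two.

Unless something else is named, an energy here is an electronic energy at ωB97M-V/def2-TZVP on geometries from B3LYP-D3(BJ)/def2-SVP in the gas phase and a barrier is counted from the separated molecules. As to the ordering of the two barriers, the blind forecast that the vinyl member would have the lower barrier holds: the barrier in electronic energy above the separated molecules at ωB97M-V/def2-TZVP//B3LYP-D3(BJ)/def2-SVP in the gas phase for the vinyl member, -1.4 kcal/mol, is lower than that for the acetyl member, 3.5 kcal/mol. The blind forecast of 2.5 kcal/mol for the gap by which the vinyl member would lie below the other, both barriers taken in electronic energy above the separated molecules at ωB97M-V/def2-TZVP//B3LYP-D3(BJ)/def2-SVP in the gas phase, came out 2.4 kcal/mol too small. In the calculation, the barrier in electronic energy above the separated molecules at ωB97M-V/def2-TZVP//B3LYP-D3(BJ)/def2-SVP in the gas phase of the vinyl member lies 4.9 kcal/mol below that of the acetyl member. For the same two barriers, the barrier in electronic energy above the separated molecules at B3LYP-D3(BJ)/def2-SVP in the gas phase for the vinyl member, -3.3 kcal/mol, is lower than that for the acetyl member, 0.6 kcal/mol.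

Now the transition states. The group sits on C3. The bond to ask about next is C3-C2, the one that forms at that carbon. The bond orders are of Wiberg's kind, in the IAO basis, at B3LYP-D3(BJ)/def2-SVP. Looking at that bond, the two members are about the same in the C3-C2 distance and the synchronicity, all at the transition state. Then comes C9-C4, the bond that forms at the methylene end. C9-C4 at the transition state of the acetyl member, 2.37 Å, is shorter than that bond at the transition state of the vinyl member, 2.51 Å. Each member also has its own two forming bonds to compare: C9-C4 at the transition state of the acetyl member, 2.37 Å, is shorter than C3-C2, 2.59 Å, and C9-C4 at the transition state of the vinyl member, 2.51 Å, is shorter than C3-C2, 2.62 Å.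

How far have the bonds come at this point? C9-C4 and C3-C2 are about equally far along at the transition state of the vinyl member. The two forming bonds have made 20% of their change in bond order on average at the transition state of the acetyl member, and the two forming bonds have made 15% of their change in bond order on average at the transition state of the vinyl member. The transition state is early in both members. On the product side, the reaction energy in electronic energy between the separate, relaxed molecules of the two sides at ωB97M-V/def2-TZVP//B3LYP-D3(BJ)/def2-SVP in the gas phase for the acetyl member, -82.0 kcal/mol, is higher than that for the vinyl member, -90.6 kcal/mol.

And the C9-C4 distance at the transition state, does it go with the barrier in this pair?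

In this pair the lower barrier in electronic energy above the separated molecules at ωB97M-V/def2-TZVP//B3LYP-D3(BJ)/def2-SVP in the gas phase goes with the longer C9-C4 distance at the transition state.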